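An ethylsulfonyl group sits directly on the carbon of the cyano group in `CCS(=O)(=O)[C:1]#[N:9]`, and the other molecule on the left, `C1C[N+:8]([O-:2])=[CH:4]C1`, is a five-membered ring whose nitrogen carries an oxygen. The right side holds one molecule, `CCS(=O)(=O)[C:1]1=[N:9][C@@H:4]2CCC[N:8]2[O:2]1`.

The step drawn here, read from left to right, is a 1,3-dipolar cycloaddition of a nitrone to a cyano group.

In the nitrone, the ring holds one nitrogen, N8, and four carbons. C4 is the ring carbon double-bonded to N8, and it bears one hydrogen. N8 carries the positive formal charge and O2 the negative one. In the cyano partner, C1 is triply bonded to N9, which is the end atom of the molecule and bears no other group.

Two bonds form. C4-N9 joins the ring carbon of the nitrone to the cyano nitrogen, and O2-C1 joins the nitrone oxygen to the cyano carbon. No bond breaks in the drawing. C4-N8 drops to a single bond, and N9-C1 drops to a double bond. The product is drawn with no formal charges, and C4 is drawn there as a stereocentre. The new ring has five members: C1, N9, C4, N8 and O2. It shares the C4-N8 bond with the ring that the nitrone brought in.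

The level is B3LYP-D3(BJ)/def2-SVP in the gas phase, for geometries and harmonic frequencies too; each reaction energy is the difference between the separate, relaxed molecules of the two sides: what the product side has, less what the reactant side has; throughout this class two molecules become one.

In electronic energy the reaction energy is -34.5 kcal/mol, with zero-point energy -31.0 kcal/mol: this step's correction comes to +3.5 kcal/mol.

Every vibration keeps some energy even at absolute zero, its zero-point energy; where two molecules join, part of their translation and rotation turns into new vibrations, which add to the product side's zero-point energy.

Leaving the class aside and counting all 22,029 computed steps in which two molecules become one, none larger than 28 non-hydrogen atoms, the middle one of the corrections is +4.5 kcal/mol; four in five stay between +3.4 kcal/mol and +5.6 kcal/mol; without a class to go by, the estimate is the electronic reaction energy plus 4.5 kcal/mol, give or take 1.1 kcal/mol. That margin comes from the classes counted, most of them cycloadditions, and holds less often outside them.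

Counting this class alone, 67 steps give a median correction of +3.6 kcal/mol, four in five between +3.3 kcal/mol and +3.8 kcal/mol; this step lies inside that range.

The reaction energy with zero-point energy of a further step of this class is estimated by its electronic reaction energy plus 3.6 kcal/mol, the margin being 0.3 kcal/mol, as far as that range reaches from the median; the two margins come from how far the corrections scatter; the error of the level itself is in neither.

For this step the coarser estimate is -30.0 kcal/mol, the computed value -31.0 kcal/mol: 1.0 kcal/mol away, inside the coarser rule's margin of 1.1 kcal/mol.

The class's rule yields -34.5 kcal/mol plus 3.6 kcal/mol, that is -30.9 kcal/mol, and leaves 0.1 kcal/mol to the computed -31.0 kcal/mol: inside the class's margin of 0.3 kcal/mol; the nearer estimate is the class's.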